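`[CH:6]#[N+:4][CH2-:2].N#CC[CH:7]=[CH2:1]>>N#CC[C@@H:7]1[CH2:2][N:4]=[CH:6][CH2:1]1`

`[CH:6]#[N+:4][CH2-:2].C1CC1[CH:7]=[CH2:1]>>C1CC1[C@@H:7]1[CH2:2][N:4]=[CH:6][CH2:1]1`

One class holds both reactions shown: taken from left to right as drawn, either one is a 1,3-dipolar cycloaddition of a nitrile ylide to an alkene.

The nitrile ylide on the left-hand side is the same in the cyanomethyl member and the cyclopropyl member: C6 is its carbon end, N4 its middle atom and C2 its methylene end. Beside it stands a terminal alkene, with its double bond between C1 and C7. The right-hand side of each member is a single molecule with a five-membered ring that holds one nitrogen. That ring runs C7, C2, N4, C6, C1. Two bonds form, C6-C1 and C2-C7. C1-C7 drops to a single bond, the carbon-nitrogen triple bond of the ylide is a double bond in the ring, and the ylide's formal charges are gone. The one group changed is the substituent on C7: cyanomethyl in one member, cyclopropyl in the other. On the left-hand side it sits on an alkene carbon, on the right-hand side on a ring carbon, and on both sides that carbon is C7, an atom whose bonds change.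

Lower means more negative or less positive, and a lower member is named only where the two differ by more than 1.0 kcal/mol; either member's reaction energy is a difference between the separate, relaxed molecules of the two sides: right-hand side less left-hand side; the level B3LYP-D3(BJ)/def2-SVP and electronic energy are common to the four reaction energies; reactants and products keep their gas-phase structures, and the solvent model is applied to these in a single-point calculation. In the gas phase the reaction energy of the cyanomethyl member is -71.3 kcal/mol and that of the cyclopropyl member -69.3 kcal/mol, so that the cyanomethyl member lies 2.0 kcal/mol lower. The cyanomethyl member has a reaction energy of -71.2 kcal/mol in a conductor-like polarizable continuum model of toluene, the cyclopropyl member one of -68.8 kcal/mol; the cyanomethyl member's reaction energy is the lower of the two, by 2.4 kcal/mol. The difference, the cyclopropyl member's reaction energy less the cyanomethyl member's, is itself a reaction energy: that of a formal exchange, the cyclopropyl member's reaction run forwards and the cyanomethyl member's run backwards. Between the gas phase and the conductor-like model of toluene the shifts in reaction energy are +0.1 kcal/mol for the cyanomethyl member, +0.5 kcal/mol for the cyclopropyl member; the difference between the two changes by 0.4 kcal/mol, from +2.0 kcal/mol to +2.4 kcal/mol. For 328 counted pairs from 315 reactions of the class, by size, reaction energies shift by 0.3 kcal/mol in the median and differences change by 0.2 kcal/mol; eight in ten differences change by no more than 0.3 kcal/mol; a lower member can be named in the gas phase in 225 pairs: in the conductor-like model of toluene the same member is lower in 220, the other in none, and the call is too close in 5; this pair was itself counted for the class. If a pair is a new one of this class, carry the difference in the gas phase over unchanged; eight times out of ten the difference in the conductor-like model of toluene lies within 0.3 kcal/mol of that; the ranking is kept in 220 of 225 ranked pairs; a difference changes by 0.2 kcal/mol in the median, a reaction energy on its own shifts by 0.3 kcal/mol: more, though not twice as much; the accuracy of the continuum model is not what these counts test. The rule, applied to this pair, misses by 0.4 kcal/mol, outside the 0.3 kcal/mol allowed; in the gas phase as in the conductor-like model of toluene, the lower reaction energy belongs to the cyanomethyl member.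

How often such an estimate holds was counted on some computed cases of the class; for further cases it may hold less often.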